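`COC(=O)c1ccc([C:9](=[CH2:2])[N-:3][N+:6]#[C:5]C)cc1`

Start with what sits on the reacting atoms. C9 carries a benzene ring, and the ring position opposite C9 holds a methyl ester. C9 also carries a terminal methylene group, C2, through a double bond, and a nitrogen, N3. At the other end of the chain, C5 carries a methyl group. The reaction as drawn is `COC(=O)c1ccc([C:9](=[CH2:2])[N-:3][N+:6]#[C:5]C)cc1>>COC(=O)c1ccc([C:9]2=[N:3][N:6]=[C:5](C)[CH2:2]2)cc1`. The step drawn here, read from left to right, is a 1,5-electrocyclisation of an N-vinyl nitrile imine.

The starting molecule has an open chain of five atoms on the benzene ring, running C2, C9, N3, N6, C5. C2 bears two hydrogens beyond its double bond to C9. N3 bears a formal negative charge and has no hydrogen. N6 bears a formal positive charge, is joined to C5 by a triple bond and has no other substituent. The charged pair of nitrogens therefore stands in the middle of the chain, with a carbon-carbon double bond on one side and a carbon-nitrogen triple bond on the other.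

The two ends of the chain are C2 and C5, and the C5-C2 bond forms. No bond breaks and no atom is lost. The ester, the benzene ring and the methyl group are the same on both sides of the arrow. N3-C9 rises to a double bond. C9-C2 drops to a single bond. C5-N6 drops from a triple to a double bond. The line between N3 and N6 is single in both drawings.

The product is a neutral ring of five atoms with no formal charges left. C2 is now a ring methylene between C9 and C5, and the ring holds two carbon-nitrogen double bonds, with the benzene ring on C9 and the methyl group on C5.

Counted from the reactant at its lowest located minimum; in this class one molecule passes through the saddle point; all at B3LYP-D3(BJ)/def2-SVP in the gas phase, the geometries and harmonic frequencies too. The energy that vibrations keep at absolute zero, the zero-point energy, differs between starting point and saddle point: that difference is added. The barrier goes from 17.2 kcal/mol in electronic energy to 16.5 kcal/mol with zero-point energy: by -0.7 kcal/mol. Four in five of 99 counted reactions of the class show a correction from -0.8 kcal/mol to -0.5 kcal/mol, median -0.7 kcal/mol. A margin of 0.2 kcal/mol around the electronic barrier less 0.7 kcal/mol took in at least four in five of these reactions: keep it for a further reaction. Here: 17.2 kcal/mol less 0.7 kcal/mol leaves 16.5 kcal/mol, against 16.5 kcal/mol computed: 0.0 kcal/mol apart, inside the margin.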